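Groups around the moving part first, and here is the whole molecule: `o1c2c(c(c(c1)[C@@H:4]([c:8]1nn[n:1][n:7]1-[c:9]1[c:3](ccc[c:10]1[CH3:6])[CH3:5])Nc1cc(OC)c(cc1)OC)=O)cccc2`. The moving part is N7-C9, which joins a tetrazole ring to a benzene ring. Next to the axis, C8 bears a branched alkyl carbon, N1 is bare, C10 bears a methyl group and C3 bears a methyl group. That carbon, C4, carries H4, an amino nitrogen with a dimethoxyphenyl ring on it, and a chromone ring. H5 belongs to the methyl group on C3, and H6 to the one on C10. Those neighbours are the cast for this turn. No bond forms or breaks: this is a biaryl-type turn through the plane. In the flat form C8 lines up with C3, and N1 with C10. The energies and coordinates come from OrbMol v2, which is a neural network potential.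

The forecaster had only the drawing and the motion to work from. At rest, the forecaster reasoned, the benzene ring should stand almost perpendicular to the tetrazole, with both methyl groups above and below the five-membered ring and clear of the large group on C8, and conjugation between the rings looked too weak to compete with that. The asymmetric C4 group was taken to tilt the ring just short of perpendicular. In the passage both methyl groups had to cross the tetrazole edges at once: the one on C10 met only N1, a small atom, at moderate cost and perhaps with a weak attraction through H6, while the one on C3 had to squeeze past C8 and its substituent, and that clash dominated. Some relief seemed available, as C4 could turn H4 toward that methyl group, substituents on a five-membered ring splay outward compared with a biphenyl, and bending of N7-C9 plus some ring puckering could absorb more. Even so, a carbon substituent against a methyl group in the flat form still looked severe, and the forecaster settled on a substantial barrier.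

Now the calculation, starting with the twist. The angle between the two ring planes reads 4° at the top, against about 75° at the outset and about 80° at the finish. On the twist at the start the forecaster offered 84°, which is about 9° too wide. The dihedral angle C8-N7-C9-C10 is 177° at the top. Each edge gets its own check at the top. Where C8 passes C3, H4···H5 closes to 1.92 Å at the top. On the edge where N1 faces C10, the closest contact at the top is N1···H6 at 2.38 Å. Then come the angle at N7 and the axis bond itself. At the outset the angle C8-N7-C9 is 133°, at the top 141°, at the finish 129°. N7-C9 is 1.47 Å at the top, against 1.44 Å at the outset and 1.43 Å at the finish. The potential aims to copy ωB97M-V/def2-TZVPD. The single bond tying C4 to the tetrazole needs a line in these notes too. C4-C8 turns as well on the way. What does the whole passage cost? The scale is gas-phase electronic energy, from the starting form. The path takes a climb of 29.0 kcal/mol to the saddle point. The path was followed from one initial conformer. Time to score the forecast: the guess for the barrier, 23.0 kcal/mol, came out 6.0 kcal/mol too low. Start and end carry the same drawing. End minus start comes to 0.5 kcal/mol, and the two count as level. One limit stays in the notes. The passage with C8 facing C10 was not computed.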